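Let us start with what is on the board. We have the diene `[CH2:4]=[CH:2]/[CH:8]=[CH:5]\OC` and beside it `N#C/[CH:6]=[CH:1]/Cl`, which carries a cyano group on C6 and a chlorine on C1. The cyano member has the diene `[CH2:4]=[CH:2]/[CH:8]=[CH:5]\C#N` in its place, and the partner stays as drawn. The one change is the group on C5: a methoxy group in one member, a cyano group in the other. That group sits directly on a reacting atom. C5-C6 forms in this step, and C4-C1 is the other new bond. Along the chain, C2-C8 rises to a double bond, while C4-C2, C8-C5 and C1-C6 each drop to a single bond. In both members the reacting atoms form a ring of six atoms, exo. The new bond at C5 therefore joins the varied group's carbon to the carbon that bears the partner's cyano group.

What would one expect from these drawings alone? The forecaster reasoned that the cyano group on C6 pulled density out of the partner's double bond. It expected the barrier to depend mainly on how well the diene could donate into that partner. The forecaster argued that the lone pair of the methoxy group would push density through the diene. A cyano group on C5 would do the opposite, pulling density from the diene. To the forecaster that meant two electron-poor partners in a mismatched pairing. The forecaster concluded that the methoxy member would have the lower barrier, and that the gap between the two members would be a clear one.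

Before any energy, a convention: the level is ωB97M-V/def2-TZVP//B3LYP-D3(BJ)/def2-SVP in the gas phase and the energies are given in electronic energy, unless something else is named; a barrier is counted from the separated molecules. The ordering of the pair: the blind forecast that the methoxy member would have the lower barrier holds: the barrier in electronic energy above the separated molecules at ωB97M-V/def2-TZVP//B3LYP-D3(BJ)/def2-SVP in the gas phase for the cyano member, 27.7 kcal/mol, is higher than that for the methoxy member, 21.4 kcal/mol. The blind forecast of 5.0 kcal/mol for the gap by which the methoxy member would lie below the other, both barriers taken in electronic energy above the separated molecules at ωB97M-V/def2-TZVP//B3LYP-D3(BJ)/def2-SVP in the gas phase, came out 1.3 kcal/mol too small, which counts as a hit. In the calculation, the barrier in electronic energy above the separated molecules at ωB97M-V/def2-TZVP//B3LYP-D3(BJ)/def2-SVP in the gas phase of the cyano member lies 6.3 kcal/mol above that of the methoxy member. The optimised geometries have energies of their own as well, and there the barrier in electronic energy above the separated molecules at B3LYP-D3(BJ)/def2-SVP in the gas phase for the cyano member, 20.4 kcal/mol, is higher than that for the methoxy member, 13.8 kcal/mol.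

Now we look at each transition state in turn, with one more convention on the board: by bond order is meant the Wiberg bond order in the IAO basis, by charge the IAO charge, at B3LYP-D3(BJ)/def2-SVP. What about the two new bonds, C5-C6 and C4-C1? C4-C1 is further along than C5-C6 at the transition state of the methoxy member, and at the transition state of the cyano member, C5-C6 is less advanced than C4-C1. How evenly do they change? The synchronicity at the transition state of the methoxy member, 0.49, is smaller than that at the transition state of the cyano member, 0.73. How far have they come? The mean share of their change in bond order that the two forming bonds have made at the transition state of the methoxy member, 36%, and that at the transition state of the cyano member, 37%, are about the same. The transition state is early in both members. And where does the step end? Here the reaction energy in electronic energy between the separate, relaxed molecules of the two sides at ωB97M-V/def2-TZVP//B3LYP-D3(BJ)/def2-SVP in the gas phase for the methoxy member, -45.3 kcal/mol, is lower than that for the cyano member, -42.6 kcal/mol.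

Now the charges on the four carbons that gain a bond. The varied group stands on C5, and there the charge on C5 at the transition state of the methoxy member, 0.12 e, is more positive than that at the transition state of the cyano member, -0.17 e. At the other end of the diene, the charge on C4 at the transition state of the cyano member, -0.23 e, is more positive than that at the transition state of the methoxy member, -0.26 e. On the partner, the charge on C1 at the transition state of the methoxy member, -0.08 e, is more positive than that at the transition state of the cyano member, -0.11 e, and the charge on C6 at the transition state of the cyano member, -0.19 e, is more positive than that at the transition state of the methoxy member, -0.27 e.

Does the charge on C6 go along with the barrier in this pair?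

In this pair the lower barrier in electronic energy above the separated molecules at ωB97M-V/def2-TZVP//B3LYP-D3(BJ)/def2-SVP in the gas phase goes with the more negative charge on C6 at the transition state.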